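The reactant `[H]/N=[CH:5]/[C:2](O)=[CH:7]\O` carries an imine carbon, C5, bonded to nitrogen, to the hydrogen H5 and to the central carbon C2. C2 bears a hydroxyl group and is drawn with a double bond to C7, which holds a second hydroxyl group and a hydrogen of its own. In the product `N=[C:5]=[C:2](O)[CH2:7]O` the nitrogen, C5 and C2 stand in a row of cumulated double bonds, and C7 has become a saturated carbon with a hydroxyl group and two hydrogens.

Which bonds must change? C5-H5 breaks and C7-H5 forms. C2-C5 rises to a double bond and C2-C7 drops to a single bond. H5 crosses from one end of the three-carbon chain to the other, and the reacting atoms C5, C2, C7 and H5 make a ring of four atoms at the transition state.

What would one expect from the structures alone? The forecaster reasoned that a hydrogen bridging two carbons across such a tight ring could keep good bonding to neither end. It expected the crossing to be costly for that reason, although it thought that the hydroxyl groups and the nitrogen might polarize the framework and ease the passage somewhat. The forecaster judged the cumulated product to be less stabilized than the conjugated reactant, so it expected a transition state that comes late. On the same grounds it expected the loss of the old bond to hydrogen to run ahead of the making of the new one. It also expected a single passage, with no plateau on the way.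

Two conventions are needed to follow the path: barriers are counted from the minimum at the reactant end of the path; unless something else is named they are given in electronic energy, in the gas phase, at B3LYP-D3(BJ)/def2-SVP, and charges are IAO charges and bond orders are Wiberg bond orders in the IAO basis.

Where does H5 stand on the way up, between its old carbon and its new one? The calculation gives a point on the climb: 25% into the stretch of the path in which the bonds change, the electronic energy at B3LYP-D3(BJ)/def2-SVP in the gas phase stands at 72.3 kcal/mol above the minimum at the reactant end of the path; C7-H5 is 1.79 Å long (bond order 0.12), C5-H5 is 1.18 Å long (0.77).

How high is the top? The calculation gives a barrier of 81.9 kcal/mol in electronic energy above the minimum at the reactant end of the path at B3LYP-D3(BJ)/def2-SVP in the gas phase. Beside it stands a barrier of 84.1 kcal/mol in electronic energy above the minimum at the reactant end of the path at ωB97M-V/def2-TZVP//B3LYP-D3(BJ)/def2-SVP in the gas phase. On the height, the blind forecast of 66.0 kcal/mol for the barrier in electronic energy above the minimum at the reactant end of the path at B3LYP-D3(BJ)/def2-SVP in the gas phase came out 15.9 kcal/mol too low.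

Where on the path is that top? By the calculation, the transition state lies at 49% of the stretch of the path in which the bonds change. On its position, the blind forecast that the transition state would be late does not hold: judged by how far the bond changes have come, the transition state is central.

Do the two bonds to H5 change one after the other? The calculation finds that C5-H5 is half changed at 50% of the stretch of the path in which the bonds change, and that C7-H5 is half changed at 54% of that stretch. On the sequence, the blind forecast that C5-H5 would change before C7-H5 along the path does not hold: along the path C5-H5 and C7-H5 change together.

Does the path pause anywhere between the two ends? On its shape, the forecast that the path would run in one stage holds: the path has a single stage.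

What remains is to look at H5 near the product end, where the question is how it sits against C7 and against C5. The calculation gives this point on the far side: 93% into the stretch of the path in which the bonds change, the electronic energy at B3LYP-D3(BJ)/def2-SVP in the gas phase stands at 54.8 kcal/mol above the minimum at the reactant end of the path; C7-H5 is 1.14 Å long (bond order 0.86), C5-H5 is 1.85 Å long (0.05).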